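`COc1ccccc1N1CCN([CH2:8][c:9]2cc[cH:3][n:6]2-[c:5]2[cH:4]ccc(C)[c:10]2[CH3:7])CC1`

The moving part is the N6-C5 bond, which joins the nitrogen of a pyrrole to a carbon of a benzene ring in this molecule: `COc1ccccc1N1CCN([CH2:8][c:9]2cc[cH:3][n:6]2-[c:5]2[cH:4]ccc(C)[c:10]2[CH3:7])CC1`. What happens here is a turn about the bond linking two aromatic rings, by way of the flat form. Further out sits a piperazine whose other nitrogen carries a benzene ring with a methoxy group, and the benzene ring on the axis has a second methyl beside the one on C10. The source of energies and coordinates is OrbMol v2, a neural network potential. Next to the axis, C3 bears a hydrogen, C9 bears a methylene carbon, C4 bears a hydrogen and C10 bears a methyl group. In the flat form C9 lines up with C4, and C3 with C10. A second flat form, C9 beside C10, was left out.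

The forecaster looked at the drawing and reasoned that the methyl on C10 and the methylene on C9 each pushed against the opposite ring, which ought to hold the rings near square at the start. The link from nitrogen to the aryl ring seemed too weak in conjugation to pull them any flatter, though a little asymmetry and some dispersion contact between the methyl and the methylene side looked likely to leave the twist just short of square. The forecaster judged this flat form the easier of the passages, because the bulky groups lay on opposite sides, giving carbon-group-against-hydrogen clashes instead of a head-on collision of group with group. The five-membered ring splayed its outer bonds, the forecaster noted, which made these contacts softer than in the matching biaryl built from six-membered rings. The central bond could also stretch and the substituents could bend in plane, although the neighbouring methyl resisted the bending of the methyl on C10 and added a little to the cost. The forecaster mistakenly supposed that conjugation was lost on the way to the flat form, where it is in fact gained, but thought the loss small, and so took the cost to be almost wholly steric and settled on a fairly low barrier.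

Now for what the calculation found, geometry first. The potential mimics ωB97M-V in def2-TZVPD. The twist of one ring against the other moves from about 85° through 3° at the transition state to about 85°. The guess for the twist at the start, 77°, lay about 8° too narrow. The torsion C9-N6-C5-C10 is -175° in the transition structure. N6-C5 passes from 1.43 Å in the first minimum to 1.44 Å in the transition state and to 1.43 Å in the second minimum. The angle N6-C5-C10 reads 124° at the saddle point, against 120° in the first minimum and 119° in the second minimum. Next come the contacts between the rings. Where C9 passes C4, the nearest approach is H8···H4 at 1.97 Å. Where C3 passes C10, the nearest approach is H3···H7 at 1.90 Å. Then the energies. Barriers start from the first minimum, as gas-phase electronic energy, save where noted. The path starts with a climb of 17.6 kcal/mol in electronic energy to the saddle point. A single initial conformer stands behind the barrier. Adding thermal terms gives 20.1 kcal/mol as the free energy of activation at 298 K (Grimme's treatment of low modes). The far side presents a return barrier of 16.5 kcal/mol in electronic energy. The step ends 1.1 kcal/mol above its start in electronic energy. The free energy of the step at 298 K comes to 0.6 kcal/mol. The guess for the barrier in electronic energy, 10.0 kcal/mol, lay 7.6 kcal/mol too low.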